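`c1ccc([N-:3][N+:1]#[CH:4])cc1.COB(OC)[C:6]#[CH:2]`

The ring I look at holds C4, N1, N3, C2 and C6, in that order, and I read it off the reaction as drawn: `c1ccc([N-:3][N+:1]#[CH:4])cc1.COB(OC)[C:6]#[CH:2]>>COB(OC)[c:6]1[cH:4][n:1][n:3](-c2ccccc2)[cH:2]1`. That is five atoms. One molecule supplies C4, N1 and N3. The other supplies C6 and C2.

As drawn, from left to right, this step is a 1,3-dipolar cycloaddition of a nitrile imine to an alkyne.

I check the drawing atom by atom. N3 bears the phenyl ring and a formal negative charge. N1 stands between N3 and C4 and bears a formal positive charge. C4 carries one hydrogen. On the other molecule, C6 bears the boron with its two methoxy groups, and C2 carries one hydrogen. Two new bonds close the ring: C4-C6 and N3-C2. In the product the boron group stays on C6 and the phenyl ring stays on N3.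

Now the open questions. How high is the saddle point on the way to this ring? What happens to that height when I change the kind of energy? Where does the step end?

I fix the convention now. The level here is ωB97M-V/def2-TZVP//B3LYP-D3(BJ)/def2-SVP in the gas phase and the kind of energy electronic energy, save where another is named; a barrier is measured from the separated molecules.

I start with the bare electronic energy. The calculation finds a barrier in electronic energy above the separated molecules at ωB97M-V/def2-TZVP//B3LYP-D3(BJ)/def2-SVP in the gas phase that comes to 6.4 kcal/mol.

Next I take zero-point energy. It is the energy of vibration that a molecule keeps even in its lowest vibrational state. With that term included, the step has a barrier in electronic energy with zero-point energy above the separated molecules at ωB97M-V/def2-TZVP//B3LYP-D3(BJ)/def2-SVP in the gas phase that comes to 7.0 kcal/mol.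

Enthalpy is my next stop. Here the step shows a barrier in enthalpy above the separated molecules at ωB97M-V/def2-TZVP//B3LYP-D3(BJ)/def2-SVP in the gas phase that comes to 6.9 kcal/mol.

Now free energy. Going from electronic energy to free energy (harmonic, 1 atm) at B3LYP-D3(BJ)/def2-SVP in the gas phase raises the barrier, counted from the separated molecules, by 12.6 kcal/mol. I write down the barrier itself as well. The saddle point stands at a barrier in free energy (harmonic, 1 atm) above the separated molecules at ωB97M-V/def2-TZVP//B3LYP-D3(BJ)/def2-SVP in the gas phase that comes to 19.0 kcal/mol.

I change the treatment of the low modes next. That choice brings a barrier in free energy (low modes after Grimme, 1 atm) above the separated molecules at ωB97M-V/def2-TZVP//B3LYP-D3(BJ)/def2-SVP in the gas phase that comes to 20.7 kcal/mol.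

The standard state is the last thing I vary. The harmonic treatment now gives a barrier in free energy (harmonic, 1 M) above the separated molecules at ωB97M-V/def2-TZVP//B3LYP-D3(BJ)/def2-SVP in the gas phase that comes to 17.1 kcal/mol. The treatment after Grimme gives a barrier in free energy (low modes after Grimme, 1 M) above the separated molecules at ωB97M-V/def2-TZVP//B3LYP-D3(BJ)/def2-SVP in the gas phase that comes to 18.8 kcal/mol.

That is one saddle point under several numbers, and I keep each with its name. Now I turn to the far end of the path, the finished ring.

The step carries a -96.8 kcal/mol reaction energy in electronic energy between the minima at the two ends of the path at B3LYP-D3(BJ)/def2-SVP in the gas phase.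

The step also carries a -101.3 kcal/mol reaction energy in electronic energy between the minima at the two ends of the path at ωB97M-V/def2-TZVP//B3LYP-D3(BJ)/def2-SVP in the gas phase.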